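In `C/[CH:3]=[CH:7]/[CH2:2][SiH2:5]c1ccc(C#N)cc1>>C[C@@H:3]([CH:7]=[CH2:2])[SiH2:5]c1ccc(C#N)cc1`, the bond Si5-C3 has to be made and the bond Si5-C2 has to be broken. As drawn, from left to right, this step is a 1,3-silyl shift of an allylsilane.

What is the reactant, and what sits at the reacting atoms? It is a silane. Its silicon, Si5, bears two hydrogens, an aryl ring and the methylene carbon C2. The aryl ring is a benzene ring with a cyano group para to silicon. C2 is bonded to C7, and C7 is joined to C3 by a double bond, drawn trans across the methylene carbon and the methyl group. C7 bears one hydrogen; C3 bears one hydrogen and the methyl group.

Which bonds change besides the two at silicon? The three carbons C2, C7 and C3 form the allyl unit, and both of its carbon-carbon bonds change. C7-C3 drops to a single bond. C2-C7 rises to a double bond.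

Which parts of the molecule keep all their bonds? The aryl ring with its cyano group stays bonded to Si5, and so do the two hydrogens on silicon. The methyl group stays on C3. No hydrogen changes its atom in the step as drawn.

What is new in the product? In `[CH2:2]=[CH:7][C@H:3](C)[SiH2:5]c1ccc(C#N)cc1`, Si5 is bonded to C3, which now bears silicon, C7, the methyl group and one hydrogen. These are four different groups, and C3 is drawn as a stereocentre of one configuration. C2 is now a methylene end with two hydrogens, double-bonded to C7.

Geometries from B3LYP-D3(BJ)/def2-SVP; on them electronic energies in the gas phase, barriers from the reactant at its lowest located minimum. At M06-2X/def2-TZVP this step's barrier is 44.6 kcal/mol, at ωB97M-V/def2-TZVP 46.0 kcal/mol: a move by +1.4 kcal/mol. Among the 135 steps of its class computed alike the median move is +1.6 kcal/mol; between +1.1 kcal/mol and +2.0 kcal/mol lie eight of ten: this step lies inside that span. Add the class's median to a barrier at M06-2X/def2-TZVP: in eight of ten or more of these steps the sum lay within 0.5 kcal/mol of the barrier at ωB97M-V/def2-TZVP; on a next step of the class allow for as much. For this step too the sum came within the allowance: 46.2 kcal/mol, 0.2 kcal/mol from its barrier at ωB97M-V/def2-TZVP; with nothing added the two barriers lie 1.4 kcal/mol apart; this step is itself among the 135 steps counted.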